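`C[C:6](=[CH2:7])[C:9](F)=[CH2:5].C[CH:8]=[O:3]`

Notes on this one, starting from the groups: a fluorine sits on C9, a methyl on C6, and C5 and C7 are the bare methylene ends of the diene; on the other molecule, C8 carries a methyl and a hydrogen, with O3 as its carbonyl oxygen. As drawn: `C[C:6](=[CH2:7])[C:9](F)=[CH2:5].C[CH:8]=[O:3]>>C[C:6]1=[C:9](F)[CH2:5][O:3][C@H:8](C)[CH2:7]1`. The step drawn here, read from left to right, is a hetero-Diels-Alder reaction of a diene with a heterodienophile. Left side, two molecules: the diene `[CH2:7]=[C:6](C)[C:9](=[CH2:5])F`, with C7, C6, C9 and C5 as its chain carbons, and the aldehyde `C[CH:8]=[O:3]`, which is acetaldehyde. Right side, one molecule: `C[C:6]1=[C:9](F)[CH2:5][O:3][C@H:8](C)[CH2:7]1`, a ring of six atoms with O3 in it. New on the product side are C7-C8, which forms between a methylene end and the carbonyl carbon, and C5-O3, a new bond from the other methylene end to the carbonyl oxygen. C7-C6, C9-C5 and C8-O3 each drop to a single bond, and C6-C9 rises to a double bond. C8 is a stereocentre in the product, drawn with one configuration. The class is one in which two molecules become one; a reaction energy here is the product side's energy less the reactant side's, taken between the separate, relaxed molecules of the two sides; everything here is at B3LYP-D3(BJ)/def2-SVP in the gas phase, the geometries and harmonic frequencies too; each species counts as an ideal gas at 1 atm, 298.15 K. A correction of +18.7 kcal/mol leads from this step's reaction energy of -26.3 kcal/mol in electronic energy to -7.6 kcal/mol in free energy. By itself the entropy term is +14.7 kcal/mol: of two molecules' translation and rotation only one molecule's is left in the product; zero-point energy and thermal enthalpy make up the other +4.0 kcal/mol of the correction. Over all 22,021 computed steps in which two molecules become one, whatever their class, none larger than 28 non-hydrogen atoms, +18.1 kcal/mol is the median correction, and from +16.1 kcal/mol to +19.7 kcal/mol lie four in five; so a step of no known class is estimated by its electronic reaction energy plus 18.1 kcal/mol, with 2.0 kcal/mol as the margin. That margin comes from the classes counted, most of them cycloadditions, and does not hold for every class: many steps that join two molecules add only about 15 kcal/mol. Among 648 counted steps of this class the median correction is +18.7 kcal/mol; +17.1 kcal/mol to +19.4 kcal/mol holds four in five; the step told here stands inside that range. The class's rule gives a further step's reaction energy in free energy as its electronic reaction energy plus 18.7 kcal/mol, give or take 1.6 kcal/mol, that range's farthest reach from its median; the two margins come from how far the corrections scatter; the error of the level itself is in neither. On this step, by the count of molecules alone, -26.3 kcal/mol plus 18.1 kcal/mol gives -8.2 kcal/mol, 0.6 kcal/mol from the computed -7.6 kcal/mol: inside the count's margin of 2.0 kcal/mol. The class's rule on this step: -26.3 kcal/mol plus 18.7 kcal/mol gives -7.6 kcal/mol, which is the computed value to the tenth; the nearer estimate is the class's.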